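The forecaster had the drawn structures, the bonds that change, the level of theory and the medium, and it had no number from the calculation. The step on the page is `O=C[C:5]([CH:3]=[CH2:9])=[CH2:2].Fc1c(F)c(F)c(C[CH:7]=[O:6])c(F)c1F>>O=C[C:5]1=[CH:3][CH2:9][C@H:7](Cc2c(F)c(F)c(F)c(F)c2F)[O:6][CH2:2]1`. The step drawn here, read from left to right, is a hetero-Diels-Alder reaction of a diene with a heterodienophile. Partner A is `[CH2:9]=[CH:3][C:5](=[CH2:2])C=O`, which bears C2, C3, C5 and C9, and partner B is `[O:6]=[CH:7]Cc1c(F)c(F)c(F)c(F)c1F`, which bears O6 and C7.

What do the structures show? C9-C7 forms at one end of partner A and C2-O6 forms at the other. These two new bonds close a six-membered ring that holds O6, C2, C5, C3, C9 and C7. In the drawn product C3-C5 rises to a double bond, C9-C3 drops to a single bond, and C5-C2 drops to a single bond. C7-O6 drops to a single bond as well. The formyl group stays on C5, and the pentafluorobenzyl group stays on C7.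

What would a reader of these structures make of them? The forecaster reasoned that the formyl group on C5 would polarize the diene. It expected C2 to be the more electron-poor end and C9 the richer one. The forecaster assumed a nucleophilic oxygen and an electrophilic carbon in the aldehyde. It expected the two polarizations to match. The carbon-oxygen distance should be inherently the shorter one in the forming stage, and C9-C7 should stand as the longer of the two. The forecaster pictured both bonds partly formed and the transition state in the middle of the path. The forecaster judged the aldehyde a poor partner. It argued that both molecules would be electron-poor with no catalyst to activate them. It expected a barrier that combined an intrinsic electronic cost with the entropic penalty of bringing two molecules together.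

How long are the forming bonds at the saddle point? The optimised transition state carries a single imaginary frequency of 516i cm-1. For the carbon-carbon bond, the calculation has C9-C7 at 2.12 Å at the transition state. The forecast of 2.30 Å for C9-C7 came out 0.18 Å too long. At the oxygen end of the new ring stands C2-O6 at 1.95 Å. The forecast of 2.05 Å for C2-O6 came out 0.10 Å too long, which counts as a hit. The closed ring holds C9-C7 at 1.54 Å at the product end of the path and C2-O6 at 1.41 Å.

How far along the path is this structure? By bond order is meant the Wiberg bond order in the IAO basis, by charge the IAO charge, at B3LYP-D3(BJ)/def2-SVP. The two new bonds show C9-C7 with a bond order of 0.42 at the transition state and C2-O6 with a bond order of 0.40. Along the chain of partner A stand C9-C3 with a bond order of 1.47, C3-C5 with a bond order of 1.32 and C5-C2 with a bond order of 1.39. The carbonyl of partner B has C7-O6 with a bond order of 1.45. C9-C7 stands at 43% of its change in bond order, and C2-O6 stands at 40% of its change in bond order. On average the two forming bonds stand at 42% of their change in bond order. The two new bonds also come with a synchronicity of 0.97 at the transition state. The blind forecast that the transition state would be central holds: this is a central transition state. The path has a single stage, and along the path C9-C7 and C2-O6 change together.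

Which way does charge move between the two molecules? Partner A has given up 0.14 e of charge at the transition state, and partner B has taken up 0.14 e of charge at the transition state. On the orbital side, the gap from the HOMO of partner A to the LUMO of partner B at B3LYP-D3(BJ)/def2-SVP, 5.8 eV, is larger than the gap from the HOMO of partner B to the LUMO of partner A at B3LYP-D3(BJ)/def2-SVP, 5.1 eV.

What does the step cost? Here the level is M06-2X/def2-TZVP//B3LYP-D3(BJ)/def2-SVP in the gas phase, energies are told in free energy (low modes after Grimme, 1 M) and a barrier is measured from the separated molecules, save where something else is named. Reshaping the two molecules for the saddle point has its own price, and the electronic distortion energy of partner A at B3LYP-D3(BJ)/def2-SVP in the gas phase, 23.1 kcal/mol, is larger than that of partner B, 14.2 kcal/mol. The 23.1 kcal/mol of electronic energy to distort partner A, the 14.2 kcal/mol of electronic energy to distort partner B and the electronic interaction energy of -25.9 kcal/mol between them add up to the barrier of 11.4 kcal/mol in electronic energy above the separated molecules at B3LYP-D3(BJ)/def2-SVP in the gas phase. Across the whole step comes a reaction energy that comes to -14.9 kcal/mol between the separate, relaxed molecules of the two sides, in free energy (low modes after Grimme, 1 M) at M06-2X/def2-TZVP//B3LYP-D3(BJ)/def2-SVP in the gas phase. The climb to the saddle point comes out as a barrier of 34.2 kcal/mol above the separated molecules, in free energy (low modes after Grimme, 1 M) at M06-2X/def2-TZVP//B3LYP-D3(BJ)/def2-SVP in the gas phase. The blind forecast of 32.0 kcal/mol for the barrier in free energy (low modes after Grimme, 1 M) above the separated molecules at M06-2X/def2-TZVP//B3LYP-D3(BJ)/def2-SVP in the gas phase came out 2.2 kcal/mol too low.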